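`N[CH2:5][N:8](O)[OH:4]`

I start with the bonds. C5-H5 breaks. O4-H4 breaks. H4-H5 forms, and the two hydrogens leave as `[H][H]`. That is the whole list of bonds made and broken.

Now the structures. The reactant is `N[CH2:5][N:8](O)[OH:4]`. C5 is a methylene carbon. It carries an amino group on one side and N8 on the other. N8 bears two hydroxyl groups, and one of them is O4 with H4. I trace the chain: H5 on C5, C5 on N8, N8 on O4, O4 on H4. So H5 and H4 are the two ends of a chain of five atoms. When they meet, the reacting atoms form a ring of five at the saddle point.

What is left behind? The product is `[NH2+]=[CH:5][N:8](O)[O-:4]`. As drawn, O4 carries a negative charge, and the amino nitrogen carries a positive charge and is double-bonded to C5. One neutral molecule has become two, one of them with separated formal charges.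

The saddle point and the minima on both sides of it were optimised at B3LYP-D3(BJ)/def2-SVP. Every other level is a single point on those geometries. My questions are these. How high is the barrier at the geometry's own level? What do the other two levels make of it? How endothermic is the step at each of them?

I need a convention before any energy: what follows is electronic energy at B3LYP-D3(BJ)/def2-SVP in the gas phase wherever nothing else is named, with each barrier counted from the minimum at the reactant end of the path.

Barriers come next, level by level: with the saddle point and the minima on both sides kept as optimised at B3LYP-D3(BJ)/def2-SVP, the barrier in electronic energy above the minimum at the reactant end of the path in the gas phase comes to 50.5 kcal/mol at B3LYP-D3(BJ)/def2-SVP, 51.9 kcal/mol at B3LYP/def2-SVP and 59.0 kcal/mol at ωB97M-V/def2-TZVP.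

Now the reaction energies. At the geometry's own level I find a 20.1 kcal/mol reaction energy in electronic energy between the minima at the two ends of the path at B3LYP-D3(BJ)/def2-SVP in the gas phase. With the dispersion term left off, the step has a 19.8 kcal/mol reaction energy in electronic energy between the minima at the two ends of the path at B3LYP/def2-SVP//B3LYP-D3(BJ)/def2-SVP in the gas phase. The third level assigns it a 27.0 kcal/mol reaction energy in electronic energy between the minima at the two ends of the path at ωB97M-V/def2-TZVP//B3LYP-D3(BJ)/def2-SVP in the gas phase.

Then the shifts against the geometry's own level, in the same order. For the dispersion term, at B3LYP-D3(BJ)/def2-SVP, in electronic energy, the D3(BJ) dispersion term lowers the barrier, counted from the minimum at the reactant end of the path, by 1.4 kcal/mol. For the third level, in electronic energy in the gas phase, the change from B3LYP-D3(BJ)/def2-SVP to ωB97M-V/def2-TZVP//B3LYP-D3(BJ)/def2-SVP raises the barrier, counted from the minimum at the reactant end of the path, by 8.5 kcal/mol.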